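Groups at the reacting atoms, read off the drawing: `CS[C:8](=[S:3])[O:1][C@@H:2]1CC[CH2:5]1>>CS[C:8]([SH:3])=[O:1].C1C[CH:5]=[CH:2]1`. On the left stands one molecule, a four-membered carbon ring with an oxygen substituent on it. C2 is the ring carbon that bears O1, and it has one hydrogen of its own. O1 links C2 to C8. C8 carries three groups: O1, the thione sulfur S3 through a double bond, and a methylthio group. Next to C2 in the ring stands C5, a methylene carbon, and one of its two hydrogens is named H5. Two unlabelled methylene carbons complete the ring, one bonded to C2 and one to C5.

The step drawn here, read from left to right, is a Chugaev elimination.

Six bonds change, all of them among S3, H5, C5, C2, O1 and C8. At the saddle point these reacting atoms form a ring of six atoms, running S3 to H5 to C5 to C2 to O1 to C8 and back to S3. On the ring side, H5-C5 breaks and C2-O1 breaks, and C5-C2 rises to a double bond. That gives cyclobutene as one product, with one hydrogen left on C2 and one on C5, and with the four-membered ring intact. On the other side, H5-S3 forms, O1-C8 rises to a double bond, and C8-S3 drops to a single bond. The second product is therefore a separate small molecule: C8 now has a carbonyl oxygen, O1, and a sulfur, S3, that bears H5, next to the untouched methylthio group.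

B3LYP-D3(BJ)/def2-SVP, gas phase, for energies, geometries and harmonic frequencies alike; in this class one molecule passes through the saddle point, and both barriers count from the reactant at its lowest located minimum. Vibrations keep half a quantum each even at absolute zero: the zero-point energy; its change on the way to the saddle point goes into the barrier. A correction of -4.9 kcal/mol leads from 38.8 kcal/mol in electronic energy to 33.9 kcal/mol with zero-point energy. 109 reactions of the class are counted: their median correction is -4.5 kcal/mol, and four of five run from -5.2 kcal/mol to -3.6 kcal/mol. A margin of 0.9 kcal/mol around the electronic barrier less 4.5 kcal/mol took in at least four in five of these reactions: keep it for a further reaction. 38.8 kcal/mol less 4.5 kcal/mol leaves 34.3 kcal/mol; computed: 33.9 kcal/mol; the gap, 0.4 kcal/mol, lies inside the margin.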